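`CO[C:7](C)=[C:2]=O.Fc1ccc([CH:6]=[O:4])cc1>>CO[C@:7]1(C)[C:2](=O)[O:4][C@H:6]1c1ccc(F)cc1`

`CO[C:7](C)=[C:2]=O.c1csc([CH:6]=[O:4])c1>>CO[C@@:7]1(C)[C:2](=O)[O:4][C@@H:6]1c1cccs1`

One class holds both reactions shown: taken from left to right as drawn, either one is a [2+2] cycloaddition of a ketene with a carbonyl compound to a beta-lactone.

Both reactions start from the same ketene: C2 is its central carbon, doubly bonded to C7 and to its own oxygen, and C7 carries a methoxy group and a methyl group. The partner on each left-hand side is an aldehyde, in which C6 holds one hydrogen and is doubly bonded to O4. Each right-hand side is one molecule built around a four-membered ring, running C7, C2, O4, C6 and closing back to C7. Every atom of the two partners ends up in that molecule, and C6 and C7 are drawn there as stereocentres.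

The right-hand side has two bonds that the left-hand side lacks: C7-C6 is a new bond, and C2-O4 is a new bond. C7-C2 drops to a single bond, and C6-O4 drops to a single bond. What is gone is the second bond in each of those two pairs of atoms.

One group separates the two members. In the 4-fluorophenyl member, C6 carries a benzene ring with a fluorine opposite the point of attachment. In the 2-thienyl member, C6 carries a thiophene ring, joined through the carbon next to its sulfur. On the left-hand side this group sits on the aldehyde carbon C6; on the right-hand side it sits on that same atom, now a ring carbon bonded to C7 and O4. On both sides, then, the group stands directly on an atom whose bonds change.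

Reaction energies are ranked with their signs, the more negative being the lower, and not ranked at 1.0 kcal/mol or less apart; neither the kind of energy nor the medium changes: each number is an electronic reaction energy in the gas phase; either member's reaction energy is a difference between the separate, relaxed molecules of the two sides: right-hand side less left-hand side; the four numbers rest on the structures optimised at B3LYP-D3(BJ)/def2-SVP.

At B3LYP-D3(BJ)/def2-SVP, -38.3 kcal/mol is computed as the reaction energy of the 4-fluorophenyl member, -37.2 kcal/mol as that of the 2-thienyl member; the difference comes to 1.1 kcal/mol, and the lower value belongs to the 4-fluorophenyl member.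

The reaction energies at B3LYP-D3(BJ)/def2-TZVP are -32.2 kcal/mol (the 4-fluorophenyl member) and -30.7 kcal/mol (the 2-thienyl member); the 4-fluorophenyl member's reaction energy is the lower of the two, by 1.5 kcal/mol.

Run the 2-thienyl member's reaction forwards and the 4-fluorophenyl member's backwards, on paper: the energy of that exchange is the 2-thienyl member's reaction energy less the 4-fluorophenyl member's.

Between B3LYP-D3(BJ)/def2-SVP and B3LYP-D3(BJ)/def2-TZVP the shifts in reaction energy are +6.1 kcal/mol for the 4-fluorophenyl member, +6.5 kcal/mol for the 2-thienyl member; the difference reads +1.1 kcal/mol at B3LYP-D3(BJ)/def2-SVP and +1.5 kcal/mol at B3LYP-D3(BJ)/def2-TZVP and so changes by 0.4 kcal/mol.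

For this class the count runs over 461 pairs, which draw on 357 reactions: the median sizes are 6.2 kcal/mol for the shift of a reaction energy and 0.4 kcal/mol for the change of a difference; in eight pairs out of ten the change stays at 1.1 kcal/mol or less; ranking is possible at B3LYP-D3(BJ)/def2-SVP for 393 pairs: at B3LYP-D3(BJ)/def2-TZVP the ranking comes out the same in 382, opposite in none, too close to call in 11; this pair was itself counted.

If a further pair from the class is to be judged, estimate the difference at B3LYP-D3(BJ)/def2-TZVP by the one at B3LYP-D3(BJ)/def2-SVP; eight times out of ten the two lie within 1.1 kcal/mol; in 382 of the 393 ranked pairs the lower member stays the same; for a single reaction energy the median shift is 6.2 kcal/mol, two times the difference's 0.4 kcal/mol or more; what is measured is the change of level, not the error of either level.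

The rule, applied to this pair, misses by 0.4 kcal/mol, within the 1.1 kcal/mol allowed; the 4-fluorophenyl member stays the lower member, at B3LYP-D3(BJ)/def2-SVP and at B3LYP-D3(BJ)/def2-TZVP.

How often such an estimate holds was counted on some computed cases of the class; for further cases it may hold less often.

With the geometries unchanged, a better level, ωB97M-V/def2-TZVP, gives reaction energies of -40.9 kcal/mol for the 4-fluorophenyl member and -39.9 kcal/mol for the 2-thienyl member.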